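`CCC[C@@H:4]1[CH2:6][CH2:8][C:9]1=O`

A propyl group and one hydrogen sit on C4, and the carbonyl oxygen sits on C9, in the reactant of `CCC[C@@H:4]1[CH2:6][CH2:8][C:9]1=O>>CCC[CH:4]=[CH2:6].O=[C:9]=[CH2:8]`. The four-membered ring runs from C4 through the methylene carbons C6 and C8 to the carbonyl carbon C9, which closes back onto C4. As drawn, from left to right, this step is a [2+2] cycloreversion of a cyclobutanone to a ketene and an alkene. The two ring bonds that break, C8-C6 and C4-C9, stand opposite each other in the ring. C6-C4 rises to a double bond in the new alkene `[CH2:6]=[CH:4]CCC`, where C4 bears the propyl group and one hydrogen, and C6 is a methylene end. C8-C9 rises to a double bond in the ketene `[CH2:8]=[C:9]=O`, where C9 bears the oxygen and C8 is a methylene end. The geometries come from B3LYP-D3(BJ)/def2-SVP; the barriers, electronic energies in the gas phase, count from the reactant at its lowest located minimum. 54.5 kcal/mol at B3LYP/def2-SVP, 53.4 kcal/mol at B3LYP-D3(BJ)/def2-SVP: this step's barrier moves by -1.1 kcal/mol between the two. The 44 steps of its class computed alike show -0.8 kcal/mol in the median for that change, eight of ten between -1.3 kcal/mol and -0.3 kcal/mol: this step lies inside that span. Take the barrier at B3LYP/def2-SVP of a next step computed alike and add the median of its class; the barrier at B3LYP-D3(BJ)/def2-SVP should lie within 0.5 kcal/mol of that: in the class itself that held for eight of ten or more of the steps. Left as it stands, this step's 54.5 kcal/mol at B3LYP/def2-SVP lies 1.1 kcal/mol from its barrier at B3LYP-D3(BJ)/def2-SVP; the sum with the median, 53.7 kcal/mol, is 0.3 kcal/mol off, within the allowance. This step is one of the 44 steps counted.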